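What can anyone know from the drawing alone? The reaction as drawn is `c12ncn(Cc3cc(ccc3)CCl)c1[c:2](ncn2)[Cl:6].C[S-:8]>>c1n[c:2](c2c(n1)ncn2Cc1cccc(CCl)c1)[S:8]C.[Cl-:6]`. At first sight the forecaster thought C2 strongly activated. As drawn, the step is an attack by an anionic nucleophile on a halogen-bearing aromatic carbon.

What has to change? C2-S8 forms and C2-Cl6 breaks. C2 belongs to a six-membered ring with two nitrogen atoms, fused to a five-membered ring. The substrate carries a second chlorine atom on a methylene group of its benzyl arm, and that group appears unchanged in the product.

What can be inferred about the transition state? The forecaster reasoned that the neighbouring ring nitrogen and the second nitrogen across the ring could take up negative charge as the sulfur added. The forecaster expected a good leaving group, a stabilised sulfur anion and a very electron-poor ring to give a shallow addition region. The sulfur should sit clearly beyond a finished bond at the saddle point, with its attack well advanced. C2-Cl6 should have stretched moderately, and C2 should pyramidalise.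

And the height of the barrier? The forecaster reasoned that the attraction between anion and ring should be partly given up as the sulfur moved onto the carbon. The forecaster argued that a bare anion should help, and that a thiolate should be less aggressive than an alkoxide. The forecaster thought the charge of the thiolate would stay largely on sulfur.

Each of these claims needs a number, and a number needs a stated basis. Counting starts at the complex of the two partners, with gas-phase electronic energy, unless noted. Behind both geometries and energies stands OrbMol v2, which is a neural network potential.

How high is the climb, then? The calculation shows a barrier of 8.1 kcal/mol. The blind guess of 7.0 kcal/mol for the barrier was 1.1 kcal/mol too low. The barrier belongs to a single initial conformer.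

What separates the two sides of the step? Between them stands a -32.4 kcal/mol reaction energy from start to end of the path, where the products remain together as one complex.

Two further terms need defining before the saddle point can be examined. GFN2-xTB provided charges and Wiberg bond orders. Has charge moved between the partners? The methanethiolate has given up charge at the saddle point, and the substrate has taken up charge at the saddle point.

What can be said of the two changing bonds? The saddle point has a C2-S8 bond order of 0.36 at the saddle beside a C2-Cl6 bond order of 0.87.

That leaves the distances, taken one bond at a time. The bond to sulfur is computed with a C2-S8 length of 1.77 Å in the path's last minimum and C2-S8 at 2.46 Å at the transition state. The guess of 2.20 Å for C2-S8 ended up 0.26 Å too short.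

And the bond to chlorine? The optimised structures have C2-Cl6 at 1.73 Å at the reactant end and C2-Cl6 at 1.79 Å at the saddle. The forecast of 2.00 Å for C2-Cl6 lay 0.21 Å too long. The potential was built to copy ωB97M-V in def2-TZVPD. A fit to DFT on like steps lowered the energy of the saddle point by three tenths of a kcal/mol.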